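Take the labelled reaction, `CS(=O)(=O)[N:6]=[N+:7]=[N-:1].CN(C)C(=O)[CH:2]=[CH2:4]>>CN(C)C(=O)[C@@H:2]1[N:1]=[N:7][N:6](S(C)(=O)=O)[CH2:4]1`, and name what has to be made: N6-C4 and N1-C2, two new bonds that close a ring of five atoms in the product. Nothing is drawn as breaking outright: C4-C2 drops to a single bond, and N6-N7 drops to a single bond.

The step drawn here, read from left to right, is a 1,3-dipolar cycloaddition of an azide to an alkene. Partner A is `CS(=O)(=O)[N:6]=[N+:7]=[N-:1]`, which bears N1, N6 and N7, and partner B is `[CH2:4]=[CH:2]C(=O)N(C)C`, which bears C2 and C4.

What sits on the reacting atoms? N6 carries the methanesulfonyl group, C2 carries the dimethylamide group, and C4 is a methylene end. N7 stands between N6 and N1 on both sides of the drawing, and in the product the chain of three nitrogens is tied to the two carbons at its ends. That leaves you with several open questions. Do the new bonds come in one stage or in two? How far apart are the reacting atoms at the saddle point? Which partner gives electrons, what does it cost to bend each partner into shape, and how high is the climb?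

Start with the path. The path has a single stage. Now go to the saddle point itself, where the optimised structure has lengths of 2.05 Å for N6-C4 and 2.25 Å for N1-C2 at the transition state. Compare the product, with an N6-C4 distance of 1.47 Å at the product end of the path and an N1-C2 distance of 1.50 Å.

How far has each bond come? You need a measure for that. By bond order is meant the Wiberg bond order in the IAO basis, by charge the IAO charge, at B3LYP-D3(BJ)/def2-SVP. The new bonds show a bond order of 0.38 for N6-C4 at the transition state and a bond order of 0.31 for N1-C2. On the old bonds of the two partners you find a bond order of 1.38 for N6-N7, a bond order of 1.51 for C4-C2 and a bond order of 2.15 for N7-N1. The two forming bonds have made 36% of their change in bond order on average, and the transition state is early.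

What does the motion across this point look like? The computed structure has a single imaginary frequency of 390i cm-1. Of the stretching of the two forming bonds in the imaginary mode, N6-C4 makes up 47%.

Which partner gives electrons? Set the frontier orbitals side by side: the gap from the HOMO of partner B to the LUMO of partner A at B3LYP-D3(BJ)/def2-SVP, 4.5 eV, is smaller than the gap from the HOMO of partner A to the LUMO of partner B at B3LYP-D3(BJ)/def2-SVP, 7.2 eV. Then count the charge: partner B has given up 0.04 e of charge at the transition state, and partner A has taken up 0.04 e of charge at the transition state.

Now for the energies. Note that what follows is electronic energy at ωB97M-V/def2-TZVP on geometries from B3LYP-D3(BJ)/def2-SVP in the gas phase, with each barrier counted from the complex of the two partners, wherever nothing else is named. What does it cost to bend each partner into shape? Here the electronic distortion energy of partner A at B3LYP-D3(BJ)/def2-SVP in the gas phase, 25.1 kcal/mol, is larger than that of partner B, 6.0 kcal/mol. Against that cost stands an electronic interaction energy of -25.5 kcal/mol between the two distorted partners at the transition state at B3LYP-D3(BJ)/def2-SVP in the gas phase.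

How high is the climb, then? The calculation gives a barrier that comes to 20.8 kcal/mol in electronic energy above the complex of the two partners at ωB97M-V/def2-TZVP//B3LYP-D3(BJ)/def2-SVP in the gas phase. And where does the step end? The path closes with a -23.9 kcal/mol reaction energy in electronic energy between the minima at the two ends of the path at ωB97M-V/def2-TZVP//B3LYP-D3(BJ)/def2-SVP in the gas phase.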